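Let us read the groups off the reacting atoms in what we have on the board: `c1cc(-[c:2]2[n:7][n:5][c:8](C)[n:1][n:10]2)ccc1C(Nc1nc(nc(NC)n1)N/N=C/c1oc([N+](=O)[O-])cc1)=O.[C@@H]12[CH:6]=[CH:3][C@H](C2)CC1>>N(/Nc1nc(nc(NC)n1)NC(=O)c1ccc([C@@:2]23[N:10]=[N:1][C@@:8]([C@@H:6]4[C@H:3]2[C@@H]2C[C@H]4CC2)([N:5]=[N:7]3)C)cc1)=C\c1oc([N+](=O)[O-])cc1`. The substrate holds a six-membered ring with four nitrogens. C2 carries a benzene ring with an amide carbonyl in the para position. C8 carries a methyl group. In the norbornene, C3 and C6 are the two carbons of the double bond, and each carries one hydrogen.

The reaction is a cycloaddition of an alkene to a tetrazine, as far as the bicycle that still holds nitrogen.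

What has to change? C2-C3 forms and C8-C6 forms, which makes two new bonds. C3-C6 drops to a single bond. C2-N7, C2-N10, N5-C8 and C8-N1 each drop to a single bond. N7-N5 and N1-N10 each rise to a double bond.

What would one predict from the drawing? The forecaster had the structures, the changing bonds, the method and the questions, but no number. The forecaster reasoned that the methyl group and the aryl group would leave the ring only moderately activated. It judged that this would decide the height of the barrier. The forecaster expected the two ends of the ring to differ. It reasoned that conjugation of the aryl group with the ring would resist pyramidalisation at C2. It thought C8 would pyramidalise more easily with its small methyl group. It expected C8-C6 to be the shorter of the two forming bonds at the transition state.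

Now we turn to the computed structures. The source of coordinates and energies is a neural network potential, OrbMol v2. The potential was fitted to ωB97M-V/def2-TZVPD. Energies and geometries both carry a correction from a small network trained on similar steps at the potential's target DFT level. Throughout, gas-phase electronic energy is meant, measured from the two partners' complex. For the bonds, GFN2-xTB gave both the charges and the Wiberg bond orders.

The optimised saddle point has 2.20 Å for C2-C3 and 2.15 Å for C8-C6 at the saddle point. Beside these we set a C2-C3 distance of 1.56 Å at the path's end and a C8-C6 distance of 1.55 Å at the path's product end. The blind forecast of 2.28 Å for C2-C3 at the transition state proved 0.08 Å too long. The guess of 2.19 Å for C8-C6 turned out 0.04 Å too long.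

What do the bond orders show us in that same picture? The two bonds that form carry a C2-C3 bond order of 0.26 and a C8-C6 bond order of 0.30. The alkene carbons show a C3-C6 bond order of 1.52. Around C2 we find a C2-N7 bond order of 1.22 and a C2-N10 bond order of 1.25. Around C8 we find an N5-C8 bond order of 1.22 and a C8-N1 bond order of 1.25. The two nitrogen-nitrogen bonds show an N7-N5 bond order of 1.56 and an N1-N10 bond order of 1.51.

Which partner gives electrons? The norbornene has given up electron density at the saddle point, and the substrate has taken up electron density at the saddle point.

How high is the step? The calculation returns a barrier that comes to 15.1 kcal/mol. The blind guess of 13.0 kcal/mol for the barrier turned out 2.1 kcal/mol too low. One arrangement and conformer of the partners was followed, and a lower one is not ruled out.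

And the product side? For the whole step we have a -22.4 kcal/mol reaction energy from the first minimum to the last.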